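`FC(F)(F)[C:9]([CH:3]=[CH2:6])=[CH2:1].N#CCOC(=O)[CH:7]=[CH2:8]`

Start with the ring of atoms in which the bonds change: C6, C3, C9, C1, C7 and C8, six reacting atoms that close a ring at the saddle point. Where do they come from? Four belong to the diene `FC(F)(F)[C:9]([CH:3]=[CH2:6])=[CH2:1]`, which carries a trifluoromethyl group on C9. The other two, C7 and C8, are the alkene carbons of `N#CCOC(=O)[CH:7]=[CH2:8]`, whose ester group sits on C7.

Now read the bonds off the drawn structures. C6-C8 forms and C1-C7 forms; these are the two new bonds. C6-C3, C9-C1 and C8-C7 each drop to a single bond. C3-C9 rises to a double bond. What remains is `N#CCOC(=O)[C@@H]1CCC=C(C(F)(F)F)C1`, a cyclohexene with the trifluoromethyl group on a carbon of the double bond. The transition state is endo, with the diene s-cis.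

You will want to know where the geometries come from. The saddle point and the minima on both sides were optimised at B3LYP-D3(BJ)/def2-SVP, and every other level named below is a single point on those structures.

Two questions are open. How high is the barrier, and how does its value differ when another level is put on the same structures? Before any energy, fix the convention: barriers are counted from the separated molecules; unless something else is named they are given in electronic energy, in the gas phase, at B3LYP-D3(BJ)/def2-SVP.

Take the barriers level by level. At the geometry's own level you get a barrier in electronic energy above the separated molecules at B3LYP-D3(BJ)/def2-SVP in the gas phase that comes to 6.0 kcal/mol. The next level yields a barrier in electronic energy above the separated molecules at B3LYP/6-31G(d)//B3LYP-D3(BJ)/def2-SVP in the gas phase that comes to 16.4 kcal/mol. Then comes a barrier in electronic energy above the separated molecules at M06-2X/6-31G(d)//B3LYP-D3(BJ)/def2-SVP in the gas phase that comes to 8.7 kcal/mol. The fourth entry is a barrier in electronic energy above the separated molecules at PBE0-D3(BJ)/def2-TZVP//B3LYP-D3(BJ)/def2-SVP in the gas phase that comes to 8.4 kcal/mol.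

And the reaction energies? In the same order of levels, the calculation finds a reaction energy in electronic energy between the separate, relaxed molecules of the two sides at B3LYP-D3(BJ)/def2-SVP in the gas phase that comes to -50.6 kcal/mol. After it stands a reaction energy in electronic energy between the separate, relaxed molecules of the two sides at B3LYP/6-31G(d)//B3LYP-D3(BJ)/def2-SVP in the gas phase that comes to -41.8 kcal/mol. The third value is a reaction energy in electronic energy between the separate, relaxed molecules of the two sides at M06-2X/6-31G(d)//B3LYP-D3(BJ)/def2-SVP in the gas phase that comes to -54.9 kcal/mol. The fourth is a reaction energy in electronic energy between the separate, relaxed molecules of the two sides at PBE0-D3(BJ)/def2-TZVP//B3LYP-D3(BJ)/def2-SVP in the gas phase that comes to -54.3 kcal/mol.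

Now for the shifts of the barrier, in that order again. Set against B3LYP-D3(BJ)/def2-SVP, B3LYP/6-31G(d)//B3LYP-D3(BJ)/def2-SVP raises the barrier, counted from the separated molecules, by 10.4 kcal/mol, both in electronic energy in the gas phase. Set against B3LYP-D3(BJ)/def2-SVP, M06-2X/6-31G(d)//B3LYP-D3(BJ)/def2-SVP raises the barrier, counted from the separated molecules, by 2.7 kcal/mol, both in electronic energy in the gas phase. Set against B3LYP-D3(BJ)/def2-SVP, PBE0-D3(BJ)/def2-TZVP//B3LYP-D3(BJ)/def2-SVP raises the barrier, counted from the separated molecules, by 2.4 kcal/mol, both in electronic energy in the gas phase.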